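The forecaster could see the two drawn reactants, the drawn product and the list of bonds that change; it could see neither a geometry of the saddle point nor any energy. The structures themselves say the following: partner A is `[CH2-:9]/[N+:5](C)=[CH:7]\C#N`, which bears N5, C7 and C9, and partner B is `[CH2:6]=[CH:4]C(N)=O`, which bears C4 and C6. In partner A the nitrogen N5 carries a methyl group and stands between two carbon ends, the methylene C9 and C7, which bears the cyano group. In partner B the carbon C4 bears the amide group and C6 is the terminal methylene of the double bond. The product `C[N:5]1[CH2:9][CH2:6][C@@H:4](C(N)=O)[C@H:7]1C#N` is a five-membered ring. To reach it, C7-C4 forms and C9-C6 forms, while C4-C6 and N5-C7 each drop to a single bond.

From these drawings the forecaster reasoned that partner A would supply the electrons and partner B would receive them. It reasoned that the cyano group should pull charge toward C7, so that C9 should be the stronger nucleophilic end. The forecaster thought that C6 should be the electrophilic site of partner B, since the amide carbonyl was expected to drain density from the double bond. The contact C9-C6 was therefore expected to be the tighter of the two at the saddle point, and the forecaster argued that C7-C4 should stay longer, since two substituted carbons with a weaker orbital match would meet there. On the energy, the forecaster assumed that a stabilised ylide should react readily with an acrylic partner, and it reasoned that counting from a complex already bound should still leave a climb of limited size. The forecaster inferred from the long forming bonds that the saddle point should come early on the way to the product.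

The optimised saddle point, of exo shape and with the amide carbonyl s-trans to the C4-C6 double bond, can now be examined one item at a time, beginning with the geometry. At the substituted ends the structure has C7-C4 measuring 2.62 Å at the transition state. On this distance, the forecast of 2.40 Å for C7-C4 is 0.22 Å shorter than the calculated value. At the two methylene ends the calculation finds C9-C6 measuring 2.28 Å. The forecast of 2.20 Å for C9-C6 is 0.08 Å shorter than the calculated value and counts as a hit.

Distances alone do not say how much bonding is present, and for that a convention is needed: the bond orders are of Wiberg's kind, in the IAO basis and the charges are IAO charges, at B3LYP-D3(BJ)/def2-SVP. By this measure C7-C4 has covered 20% of the way to its product bond order at the transition state, and C9-C6 has covered 33% of the way to its product bond order. The vibration that carries the system over the saddle point has a single imaginary frequency of 318i cm-1. Where the saddle point lies along the path is then the question, and the blind forecast that the transition state would be early holds: the saddle point is early.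

The movement of charge between the two molecules is also available: partner A has given up 0.11 e of charge at the transition state. The frontier orbitals of the separate partners give a gap of 4.1 eV from the HOMO of partner A to the LUMO of partner B at B3LYP-D3(BJ)/def2-SVP.

What remains is the height of the climb, which requires a statement of how energies are quoted: barriers are counted from the complex of the two partners; unless something else is named they are given in electronic energy, in the gas phase, at ωB97M-V/def2-TZVP//B3LYP-D3(BJ)/def2-SVP. The fall from the complex to the ring is given as a reaction energy of -51.7 kcal/mol in electronic energy between the minima at the two ends of the path at ωB97M-V/def2-TZVP//B3LYP-D3(BJ)/def2-SVP in the gas phase. How the choice of functional bears on the climb can be read from two other single-point treatments of the same structures. One of them yields a barrier of 8.9 kcal/mol in electronic energy above the complex of the two partners at M06-2X/def2-TZVP//B3LYP-D3(BJ)/def2-SVP in the gas phase. Another yields a barrier of 9.8 kcal/mol in electronic energy above the complex of the two partners at ωB97X-D/def2-TZVP//B3LYP-D3(BJ)/def2-SVP in the gas phase. The reference treatment of this discussion arrives at a barrier of 8.7 kcal/mol in electronic energy above the complex of the two partners at ωB97M-V/def2-TZVP//B3LYP-D3(BJ)/def2-SVP in the gas phase. Against that value, the blind forecast of 12.0 kcal/mol for the barrier in electronic energy above the complex of the two partners at ωB97M-V/def2-TZVP//B3LYP-D3(BJ)/def2-SVP in the gas phase lies 3.3 kcal/mol over the calculated value.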